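Start with me at the reactant end of the path, with the two partners as drawn. On the left you have `[NH:6]=[NH+:8][NH-:5]`, a chain of three nitrogens. N6 carries a double bond to N8, N8 bears the formal positive charge, and N5 at the other end bears the formal negative charge. On the right you have `COC(=O)[CH:9]=[CH2:1]`. What is in it? A carbon-carbon double bond between C9 and the methylene end C1, with the ester group on C9. The step drawn here, read from left to right, is a 1,3-dipolar cycloaddition of an azimine to an alkene.

Now look across the arrow at `COC(=O)[C@@H:9]1[NH:5][NH:8][NH:6][CH2:1]1`. Which atoms have found each other? N6 is joined to C1, and N5 is joined to C9. Count round the drawn molecule and you meet C1, C9, N5, N8 and N6, a ring of five atoms with the ester group still on C9. Two bonds form, then: N6-C1 and N5-C9. N6-N8 drops to a single bond, and C1-C9 drops to a single bond as well. The transition state of the calculation is endo, with the ester carbonyl group s-cis to the reacting C1-C9 double bond, and its reacting atoms form a ring of five atoms.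

You have both sides of the arrow in view. What is open? Where along the path does the transition state lie? How high is the barrier? And do N6-C1 and N5-C9 change together, or one after the other? Keep those three questions in mind as we walk.

You need two conventions for the walk. Unless something else is named, an energy here is an electronic energy at B3LYP-D3(BJ)/def2-SVP in the gas phase, and a barrier is counted from the complex of the two partners. As for the bonds, by bond order is meant the Wiberg bond order in the IAO basis, by charge the IAO charge.

Now the first stop. Look at the two pairs of atoms that have to join, N6 with C1 and N5 with C9. 2% into the stretch of the path in which the bonds change, the electronic energy at B3LYP-D3(BJ)/def2-SVP in the gas phase stands at 5.2 kcal/mol above the complex of the two partners; N6-C1 is 2.70 Å long (bond order 0.07), N5-C9 is 2.83 Å long (0.04).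

Next, the saddle point. Where on the stretch do you find it? The transition state lies at 50% of the stretch of the path in which the bonds change, and judged by how far the bond changes have come, the transition state is central. Stay with the same two pairs of atoms and read their lengths and bond orders there. 50% into the stretch of the path in which the bonds change, the electronic energy at B3LYP-D3(BJ)/def2-SVP in the gas phase stands at 14.2 kcal/mol above the complex of the two partners; N6-C1 is 1.90 Å long (bond order 0.53), N5-C9 is 2.41 Å long (0.26).

The point at 50% of that stretch is not the path's end: its energy stands 29.0 kcal/mol above the minimum at the product end of the path. The step comes out with a reaction energy of -14.8 kcal/mol in electronic energy between the minima at the two ends of the path at B3LYP-D3(BJ)/def2-SVP in the gas phase.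

How high is the barrier, then? The calculation gives a 14.2 kcal/mol barrier in electronic energy above the complex of the two partners at B3LYP-D3(BJ)/def2-SVP in the gas phase, and right beside it stands a 15.4 kcal/mol barrier in electronic energy above the complex of the two partners at ωB97M-V/def2-TZVP//B3LYP-D3(BJ)/def2-SVP in the gas phase.

One question remains, and it concerns the two new bonds. Which of them has come further at the saddle point? N6-C1 is further along than N5-C9 at the transition state. And along the whole path? Along the path N5-C9 lags behind N6-C1. Take each bond by itself. N6-C1 reaches half of its change at 48% of the stretch of the path in which the bonds change, and N5-C9 reaches half of its change at 69% of that stretch. How many stages does the path have? Along the path the bonds change in one stage.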